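I start with what the forecaster could see: the two drawn molecules, the bonds that change, the level and the medium. It saw no number from the calculation. I put myself in that seat.

The reaction is `Clc1ccccc1[C:7]#[N+:1][O-:5].COC(=O)[C:4]#[C:6]C(F)(F)F>>COC(=O)[c:4]1[o:5][n:1][c:7](-c2ccccc2Cl)[c:6]1C(F)(F)F`. To fix names, partner A is `[O-:5][N+:1]#[C:7]c1ccccc1Cl`, which bears N1, O5 and C7, and partner B is `COC(=O)[C:4]#[C:6]C(F)(F)F`, which bears C4 and C6. Reading the drawing, C7-C6 forms and O5-C4 forms. With N1 between C7 and O5, that closes a ring of five atoms. The ester group sits on C4. The trifluoromethyl group sits on C6. The chlorophenyl ring hangs on C7.

Now the forecaster's reasoning, kept short. The forecaster reasoned that both new bonds would form in one event. It reasoned that the product ring should be very stable, so the saddle point should come well before the product geometry. Both new bonds were expected to be still long there. The forecaster argued that the ester and the trifluoromethyl group would pull electron density out of the triple bond. The forecaster mistook C7 for the nucleophilic end of its molecule, which in a nitrile oxide is the oxygen, and held that C6 should be the electrophilic carbon of the alkyne. The forecaster inferred that the carbon-carbon contact should be the shorter of the two. For the barrier, the forecaster thought the electronic cost would be small, but it expected a large entropy price for joining two molecules.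

That is the forecast. I move on to the calculation, geometry first. I look at the carbon-carbon contact, and the optimised saddle point has C7-C6 at 2.21 Å at the transition state. The forecast of 2.20 Å for C7-C6 came out 0.01 Å too short, which counts as a hit. I commit to that and go to the oxygen end. There I find O5-C4 at 2.28 Å. On this second distance, the forecast of 2.45 Å for O5-C4 came out 0.17 Å too long.

How far have the bonds come? I need a convention before I ask: bond orders are Wiberg bond orders in the IAO basis and charges are IAO charges, at B3LYP-D3(BJ)/def2-SVP. With that in place, C7-C6 stands at 22% of its change in bond order at the transition state, and O5-C4 stands at 17% of its change in bond order. As a mean, the two forming bonds have made 19% of their change in bond order on average. Where on the path does the saddle point sit? The blind forecast that the transition state would be early holds: the saddle point is early.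

Only the height is left. One more convention: the level is ωB97M-V/def2-TZVP//B3LYP-D3(BJ)/def2-SVP in the gas phase and the energies are given in free energy (low modes after Grimme, 1 M), unless something else is named; a barrier is counted from the separated molecules. I ask what it costs to bend each molecule into shape. The answer in electronic terms: the 15.8 kcal/mol of electronic energy to distort partner A, the 8.1 kcal/mol of electronic energy to distort partner B and the electronic interaction energy of -19.0 kcal/mol between them add up to the barrier of 4.9 kcal/mol in electronic energy above the separated molecules at B3LYP-D3(BJ)/def2-SVP in the gas phase. That is one kind of energy, and I leave it there. For the free energy, the climb comes out as a barrier of 22.8 kcal/mol in free energy (low modes after Grimme, 1 M) above the separated molecules at ωB97M-V/def2-TZVP//B3LYP-D3(BJ)/def2-SVP in the gas phase. Against this value, the blind forecast of 24.0 kcal/mol for the barrier in free energy (low modes after Grimme, 1 M) above the separated molecules at ωB97M-V/def2-TZVP//B3LYP-D3(BJ)/def2-SVP in the gas phase came out 1.2 kcal/mol too high, which counts as a hit.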